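What the forecaster had in this case was a drawing and a short list: the two sides of the step, the bonds that change, the level and the medium. It had no energy, no length and no bond order from the calculation. The step as drawn is `CCO[C:9]1=[C:10](C#N)[C:4](=[O:5])[C:1](=[O:3])[O:8]1>>CCO[C:9]([C:10](C#N)=[C:4]=[O:5])=[O:8].[C-:1]#[O+:3]`. The step drawn here, read from left to right, is a loss of carbon monoxide from a furan-2,3-dione to an alpha-oxoketene.

The ring on the left has five members: O8, C1, C4, C10 and C9. C1 carries O3 as a carbonyl oxygen and C4 carries O5 in the same way, and these two carbonyl carbons are neighbours in the ring. C10 bears the cyano group. C9 bears the ethoxy group, is joined to C10 by the ring double bond, and is linked through O8 back to C1. Two bonds break, O8-C1 and C1-C4, and C1 leaves with O3 as carbon monoxide. The four ring atoms left behind open into a chain, with C4 and O5 at the ketene end and C9 and O8 in an ester group. In the drawing, C4-C10 rises to a double bond, C10-C9 drops to a single bond, O8-C9 rises to a double bond, and C1-O3 rises to a triple bond.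

From that drawing the forecaster reasoned that the bond between two adjacent carbonyl carbons should be weak and long. It expected O8-C1 to be the stronger one, an ester-type bond kept short by lone-pair donation from O8 into C1. It expected moderate stretching of O8-C1 at the transition state and strong stretching of C1-C4. The forecaster reasoned that conjugation of the developing ketene with the ester and the cyano group should stabilise the product side and lower the transition state. The forecaster inferred a figure for the barrier from such considerations. The forecaster concluded that the transition state should be central, with one bond far along, the other partly broken and the ketene partly developed.

The calculation locates a saddle point with a single imaginary frequency of 212i cm-1. As a convention, unless something else is named, an energy here is an electronic energy at ωB97M-V/def2-TZVP on geometries from B3LYP-D3(BJ)/def2-SVP in the gas phase and a barrier is counted from the reactant at its lowest located minimum. For the climb out of the ring, the calculation gives a barrier that comes to 18.5 kcal/mol in electronic energy above the reactant at its lowest located minimum at ωB97M-V/def2-TZVP//B3LYP-D3(BJ)/def2-SVP in the gas phase. The blind forecast of 33.0 kcal/mol for the barrier in electronic energy above the reactant at its lowest located minimum at ωB97M-V/def2-TZVP//B3LYP-D3(BJ)/def2-SVP in the gas phase turned out 14.5 kcal/mol too high. For the whole step the computed figure is a reaction energy of 6.5 kcal/mol in electronic energy between the separate, relaxed molecules of the two sides at ωB97M-V/def2-TZVP//B3LYP-D3(BJ)/def2-SVP in the gas phase.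

The geometry of the two breaking ring bonds comes next. The path opens with an O8-C1 distance of 1.43 Å at the reactant end of the path and a C1-C4 distance of 1.56 Å. The optimised saddle point has an O8-C1 distance of 2.15 Å at the transition state. The forecast of 1.72 Å for O8-C1 turned out 0.43 Å too short. The same structure has a C1-C4 distance of 2.05 Å. The forecast of 2.10 Å for C1-C4 turned out 0.05 Å too long, which counts as a hit.

Saying how far each bond has travelled takes a measure: by bond order is meant the Wiberg bond order in the IAO basis, by charge the IAO charge, at B3LYP-D3(BJ)/def2-SVP. Along the path the bonds change in one stage, and along the path O8-C1 changes before C1-C4. At the transition state, C1-C4 is less advanced than O8-C1, because the bond order of C1-C4 at the transition state, 0.37, is larger than that of O8-C1, 0.19. On the departing fragment the optimised structure has C1-O3 with a bond order of 2.43 at the transition state. The ketene end shows C4-C10 with a bond order of 1.38 and C4-O5 with a bond order of 1.98. The ester end shows O8-C9 with a bond order of 1.58 and C10-C9 with a bond order of 1.07.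

Three atoms can be compared across the path. The reactant end has O8 with a charge of -0.33 e at the reactant end of the path, C1 with a charge of 0.47 e and C4 with a charge of 0.30 e. The saddle point has O8 with a charge of -0.45 e at the transition state, C1 with a charge of 0.29 e and C4 with a charge of 0.43 e.

The motion that carries the system across the saddle point divides between the two ring bonds: O8-C1 makes up 27% of the stretching of the two breaking bonds in the imaginary mode, and C1-C4 makes up 73% of the stretching of the two breaking bonds in the imaginary mode. Set against the two ends of the path, O8-C1 stands at 80% of its change in bond order at the transition state, and C1-C4 stands at 57% of its change in bond order. The two breaking bonds have made 69% of their change in bond order on average. The blind forecast that the transition state would be central does not hold: the transition state is late.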